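`c1c(C(=O)O[C@@H]2[C@H](C(O[C@@H](Oc3c(C)c4c(c([CH2:3][N:2]5[CH2:9][C@H:4]([NH:6][CH2:7][CH2:5]5)[c:8]5ccco5)cc(o4)=O)cc3)[C@@H]2O)(C)C)OC)[nH]c(C)c1`

The part that moves is the ring C5-C7-N6-C4-C9-N2, and you asked what it does and what that costs. Here is the whole molecule: `c1c(C(=O)O[C@@H]2[C@H](C(O[C@@H](Oc3c(C)c4c(c([CH2:3][N:2]5[CH2:9][C@H:4]([NH:6][CH2:7][CH2:5]5)[c:8]5ccco5)cc(o4)=O)cc3)[C@@H]2O)(C)C)OC)[nH]c(C)c1`. The motion is a piperazine ring moving out of its chair. Let us begin with the drawing and come to the results afterwards. A neural network potential named OrbMol v2 supplied both energies and geometries. Read the ring first. It holds nitrogens at N2 and N6, which face each other across it; C5-C7 joins them along one edge and C4-C9 along the other. N6 carries H6 and nothing else outside the ring. N2 carries C3, a methylene group that ties the ring to a coumarin. From the far side of that coumarin, an oxygen leads to a sugar ring with a methoxy group, a hydroxyl group and a methylpyrrole ester. C4 carries C8, a carbon of a furan ring, and it is the only ring carbon with a substituent. No bond forms or breaks along the way, and the start and the end have the same connections.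

The drawing still leaves several things open. Which way does each group point from the ring? Is the starting chair the lower of the chairs? What shape does the ring reach at the end? Does the ring pucker change on the way, and does N6 change its geometry? How far above the start are the top and the end?

Take the geometry first. In the chair, H6 on N6 is equatorial, C8 on C4 is axial and C3 on N2 is equatorial. The path starts from this chair, which need not be the lower one. The ring starts as a chair and ends as a twist-boat. The total pucker of the ring moves from 0.59 Å through 0.59 Å at the top to 0.76 Å. The angle sum at N6 moves from about 330° through 343° at the top to about 330°.

Now the energies. Energies are gas-phase electronic energy, counted from the starting minimum, where nothing else is named. The path crosses a saddle point 10.6 kcal/mol above the start in electronic energy and carries 10.4 kcal/mol as the free energy of activation at 298 K (low modes after Grimme). The path was traced from a single starting conformer. The end lies 6.1 kcal/mol above the start in electronic energy. That leaves a barrier of 4.5 kcal/mol in electronic energy for the way back. In free energy at 298 K the end lies at 5.5 kcal/mol against the start. The potential stands in for ωB97M-V in def2-TZVPD. Here the walk from the drawing to the twist-boat ends. Other ways out of this chair, and the other chair, were not computed.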